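`C[Si:3](C)(C)[N:9]1CCC[C:8]1=[O:5]>>C[Si:3](C)(C)[O:5][C:8]1=[N:9]CCC1`

`C[Si:3](C)(C)[N:9]1CC[C@@H](C(=O)C(F)(F)F)[C:8]1=[O:5]>>C[Si:3](C)(C)[O:5][C:8]1=[N:9]CC[C@H]1C(=O)C(F)(F)F`

The two reactions drawn here belong to one class: read from left to right, each is a 1,3-shift of a silyl group from nitrogen to oxygen.

What stays the same in both reactions is the working part: a trimethylsilyl group sitting on the nitrogen of a cyclic amide. The ring has five atoms: the nitrogen, the carbonyl carbon and three further carbons. In the labels, silicon is Si3, the ring nitrogen is N9, the carbonyl carbon is C8 and the carbonyl oxygen is O5. In both reactions Si3-O5 forms and Si3-N9 breaks. In the same step N9-C8 rises to a double bond and C8-O5 drops to a single bond.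

The hydrogen member is the plain compound: the three ring carbons beyond C8 are all methylene groups. The trifluoroacetyl member is the same ring with one change: on the ring carbon bonded to C8, one hydrogen is replaced by a trifluoroacetyl group, a ketone carbonyl bearing a trifluoromethyl group. That ring carbon keeps its other hydrogen and is drawn as a stereocentre. The group therefore sits next to C8, and on no atom that gains or loses a bond.

Each product is a five-membered ring with the carbon-nitrogen double bond inside it and a trimethylsilyloxy group on C8. In the trifluoroacetyl member's product the group stands on the same ring carbon, with its ketone carbonyl drawn as in the reactant.

Both members' barriers are counted from the reactant at its lowest located minimum; every barrier below is computed at B3LYP-D3(BJ)/def2-SVP in the gas phase; which barrier is the lower is said only for gaps over 1.0 kcal/mol; both kinds of energy are computed on one set of geometries, optimised at B3LYP-D3(BJ)/def2-SVP, with the harmonic frequencies from there; a free energy here means 298.15 K and an ideal gas at 1 atm for every molecule.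

In electronic energy the barrier is 27.6 kcal/mol for the hydrogen member and 29.2 kcal/mol for the trifluoroacetyl member: the two lie 1.6 kcal/mol apart, and the hydrogen member has the lower barrier.

For the hydrogen member the barrier in free energy is 27.4 kcal/mol, for the trifluoroacetyl member it is 29.4 kcal/mol, a gap of 2.0 kcal/mol with the hydrogen member as the lower.

The hydrogen member's barrier moves by -0.2 kcal/mol from electronic energy to free energy, the trifluoroacetyl member's by +0.2 kcal/mol; the gap between the two, counted as the trifluoroacetyl member's barrier less the hydrogen member's, changes from +1.6 kcal/mol to +2.0 kcal/mol, by 0.4 kcal/mol.

Over 236 counted pairs, made of 163 reactions of this class, a gap moves by 0.5 kcal/mol in the median where a barrier moves by 0.6 kcal/mol (sizes alone), and by 1.2 kcal/mol or less in eight pairs of ten; taken over the 158 pairs whose gap is called in electronic energy: the same order in free energy in 127, the other order in 2, too close to call in 29; this pair is one of those counted.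

Turning to a further pair of the class, the gap in free energy is usually found within 1.2 kcal/mol of the gap in electronic energy; a single barrier moves further, though by less than twice as much: 0.6 kcal/mol in the median against 0.5 kcal/mol; these numbers leave aside how near the harmonic treatment comes to the truth.

For this pair the gap's move is 0.4 kcal/mol: within the 1.2 kcal/mol that covers eight cases of ten; and the order stands: the lower barrier is the hydrogen member's in electronic energy and in free energy.

How often such an estimate holds was counted on some computed cases of the class; for further cases it may hold less often.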